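Question: for the ring closure of `[CH2:7]=[CH:6][C:4](=[CH2:3])Br` with `O=C/[CH:9]=[CH:2]/Cl` to give `O=C[C@@H]1CC=C(Br)C[C@H]1Cl`, how high is the barrier, how long are the two forming bonds at the saddle point, and where on the path does that saddle point stand?

On seeing the structures, the forecaster thought of a cycloaddition that would close the ring in a single event. The forecaster reasoned that the aldehyde group on C9 should polarise the empty orbital of its molecule toward C2. It reasoned that the bromine on C4 should give some electron density to the neighbouring end, so that C3 would be the end that attacks. The forecaster concluded that the contact of C3 with C2 should carry the greater part of the bonding at the saddle point, and that the contact of C7 with C9 should stay the longer one. For the barrier, the forecaster pictured a pairing of ordinary reactivity and expected the exo arrangement to add a small amount. On the position of the saddle point, the forecaster judged that it would be neither close to the starting molecules nor close to the ring, and that it should be called central.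

Now the answer from the structures and the calculation. As drawn, C7-C9 forms and C3-C2 forms, which closes a ring of six atoms in the product. C6-C4 rises to a double bond. C7-C6 drops to a single bond, C4-C3 drops to a single bond, and C9-C2 drops to a single bond. For the names used from here on, partner A is `[CH2:7]=[CH:6][C:4](=[CH2:3])Br`, which bears C3, C4, C6 and C7, and partner B is `O=C/[CH:9]=[CH:2]/Cl`, which bears C2 and C9.

The geometry comes next. The optimised saddle point, exo with the aldehyde group s-cis to the C9-C2 double bond and the reacting atoms in a ring of six, has C7-C9 at 2.53 Å at the transition state. On this contact, the forecast of 2.42 Å for C7-C9 came out 0.11 Å too short, which counts as a hit. The other new contact appears as C3-C2 at 2.06 Å. The forecast of 2.15 Å for C3-C2 came out 0.09 Å too long, which counts as a hit. At the far end the calculation finds C7-C9 at 1.54 Å at the product end of the path and C3-C2 at 1.53 Å.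

The height of the saddle point is the second part of the question. A convention is needed here: what follows is enthalpy at ωB97M-V/def2-TZVP on geometries from B3LYP-D3(BJ)/def2-SVP in the gas phase wherever nothing else is named, with each barrier counted from the separated molecules. The reaction as a whole has a -44.4 kcal/mol reaction energy in enthalpy between the separate, relaxed molecules of the two sides at ωB97M-V/def2-TZVP//B3LYP-D3(BJ)/def2-SVP in the gas phase. The climb to the saddle point comes out as a 19.5 kcal/mol barrier in enthalpy above the separated molecules at ωB97M-V/def2-TZVP//B3LYP-D3(BJ)/def2-SVP in the gas phase. As to that height, the blind forecast of 19.5 kcal/mol for the barrier in enthalpy above the separated molecules at ωB97M-V/def2-TZVP//B3LYP-D3(BJ)/def2-SVP in the gas phase came out exactly right, which counts as a hit.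

The last part asks how far the bonds have come at the saddle point. A word on terms: by bond order is meant the Wiberg bond order in the IAO basis, by charge the IAO charge, at B3LYP-D3(BJ)/def2-SVP. In the computed structure, C7-C9 has made 24% of its change in bond order at the transition state, and C3-C2 has made 45% of its change in bond order. On average the two forming bonds stand at 35% of their change in bond order. Regarding the place of the saddle point on the path, the blind forecast that the transition state would be central does not hold: the transition state is early.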